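The bonds to be made and broken are read from `COC(=O)[C@@H:2](C)[C:8](=O)[CH:3]=[N+:6]=[N-:1]>>COC(=O)[C@@H:2](C)[CH:3]=[C:8]=O.[N:6]#[N:1]`: C2-C3 forms, while C2-C8 and C3-N6 break.

The step drawn here, read from left to right, is a Wolff rearrangement.

What is the starting molecule? It is the open-chain diazo ketone `COC(=O)[C@@H:2](C)[C:8](=O)[CH:3]=[N+:6]=[N-:1]`. Its carbonyl carbon, C8, stands between two carbons: C2 on one side and the diazo carbon C3 on the other. C3 carries one hydrogen and the diazo unit. In that unit N6 bears the formal positive charge and the terminal N1 bears the formal negative charge.

What stands on the right of the arrow? There are two molecules: the ketene `COC(=O)[C@@H](C)C=C=O` and dinitrogen, `N#N`. The two nitrogen atoms leave as one molecule, and the carbon chain stays in one piece with its atoms in a new sequence.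

Which atom changes its partner? C2 does. It is bonded to C8 on the left of the arrow and to C3 on the right, and it takes its substituents with it. C3 gives up N6 and receives C2, so it still carries its hydrogen and two carbon neighbours appear around it. The oxygen on C8 stays where it is drawn.

What becomes of the bonds that remain? C8-C3 is a single bond in the diazo ketone and rises to a double bond in the ketene. N6-N1 is drawn as a double bond on the left and rises to a triple bond on the right.

Which groups stand at the reacting atoms? C2 bears a hydrogen, a methyl group and the methyl ester group, and it is a stereocentre on both sides of the arrow. In the diazo ketone, C2 stands between two carbonyl carbons, that of the ester group and C8. In the ketene, it stands between the ester carbonyl carbon and C3. C3 bears a hydrogen as its one substituent on both sides, and C8 bears its oxygen and no other group.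

Counted from the minimum at the reactant end of the path, the energies are electronic, at B3LYP-D3(BJ)/def2-SVP in the gas phase; how far a bond has come is measured by the share made of its change in Wiberg bond order from end to end of the path.

47.4 kcal/mol is the barrier, -22.1 kcal/mol the reaction energy.

The saddle point in numbers: C2-C3 2.28 Å (bond order 0.18), C2-C8 1.66 Å (bond order 0.71) and C3-N6 2.19 Å (bond order 0.22).

The 90 steps of its class, computed alike, have a median of 40% for how far the three forming and breaking bonds have come at the saddle point, and eight of ten lie between 39% and 41%; here it is 42% on the mean: this step lies at the upper edge of that span, within a point of its end.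

Halved at the median of their reaction energies, -23.2 kcal/mol, these steps show a median of 40% at the saddle points of the more downhill half and of 40% in the other half: within a point of each other: in this class the two halves do not part; this step is of the less downhill half.

Beside two other classes computed alike, from the most downhill on, each with its median reaction energy and the median of how far the bonds have come at its saddle points: 3,848 steps of the kind a Diels-Alder reaction: -34.9 kcal/mol, 35%; this step's own class, 90 steps: -23.2 kcal/mol, 40%; 46 steps of the kind a 1,3-shift of a silyl group from nitrogen to oxygen: +9.2 kcal/mol, 51%.

Eight of ten or more of the steps of this step's class keep within one point of its median; allow for as much on a next step of the class. This step's barrier is better taken from ωB97M-V/def2-TZVP, which on the same geometries gives 37.0 kcal/mol. For steps of this kind ωB97M-V/def2-TZVP puts the reaction energy about 10 kcal/mol lower than B3LYP-D3(BJ)/def2-SVP does, which would make it about -32 kcal/mol for this step. At ωB97M-V/def2-TZVP the median reaction energy for this step's class would be about -33 kcal/mol in place of -23.2 kcal/mol.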